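The question: for the step drawn below, what does each level of theory give for the barrier and for the reaction energy?

The step as drawn is `C[S@:3](=O)c1ccco1.C[C:7](=[O:6])[O:9][OH:2]>>C[S@:3](=O)(c1ccco1)=[O:2].C[C:7]([OH:6])=[O:9]`. S3 carries a methyl group and a doubly bonded oxygen. It also carries a five-membered ring with one ring oxygen, joined to S3 through the ring carbon next to that oxygen. On the other partner, O2 stands between H2 and O9, and O9 is bonded to C7. C7 carries a methyl group and the doubly bonded O6. Reading across the arrow, S3-O2 forms and O2-O9 breaks, which leaves S3 with two doubly bonded oxygens. O2-H2 breaks and H2-O6 forms, which places the hydrogen on O6. C7-O6 drops to a single bond, and O9-C7 rises to a double bond.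

The step drawn here, read from left to right, is an oxidation of a sulfoxide to a sulfone by a peracid.

The saddle point and the minima on both sides were optimised at B3LYP-D3(BJ)/def2-SVP, and every other level named below is a single point on those geometries. Three questions are open. What does each change of level do to the barrier? How high is the barrier at each level? What reaction energy goes with each level?

Unless something else is named, an energy here is an electronic energy at B3LYP-D3(BJ)/def2-SVP in the gas phase, and a barrier is counted from the separated molecules.

The shifts come first, one level at a time. Going from B3LYP-D3(BJ)/def2-SVP to B3LYP/6-31G(d)//B3LYP-D3(BJ)/def2-SVP, in electronic energy in the gas phase, raises the barrier, counted from the separated molecules, by 3.9 kcal/mol. The next level keeps the basis set of the geometry's own level and changes the functional. Going from B3LYP-D3(BJ)/def2-SVP to ωB97X-D/def2-SVP//B3LYP-D3(BJ)/def2-SVP, in electronic energy in the gas phase, raises the barrier, counted from the separated molecules, by 11.0 kcal/mol. The remaining level changes both the functional and the basis set. Going from B3LYP-D3(BJ)/def2-SVP to ωB97M-V/def2-TZVP//B3LYP-D3(BJ)/def2-SVP, in electronic energy in the gas phase, raises the barrier, counted from the separated molecules, by 12.3 kcal/mol.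

Now the barriers themselves, in the same order, opening with the level of the geometry. The calculation has a barrier of 7.7 kcal/mol in electronic energy above the separated molecules at B3LYP-D3(BJ)/def2-SVP in the gas phase. Beside it stands a barrier of 11.6 kcal/mol in electronic energy above the separated molecules at B3LYP/6-31G(d)//B3LYP-D3(BJ)/def2-SVP in the gas phase. Next comes a barrier of 18.7 kcal/mol in electronic energy above the separated molecules at ωB97X-D/def2-SVP//B3LYP-D3(BJ)/def2-SVP in the gas phase. The order closes with a barrier of 20.0 kcal/mol in electronic energy above the separated molecules at ωB97M-V/def2-TZVP//B3LYP-D3(BJ)/def2-SVP in the gas phase.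

The reaction energies remain, and they take the same order. For the step as a whole, the computed value opens with a reaction energy of -52.0 kcal/mol in electronic energy between the separate, relaxed molecules of the two sides at B3LYP-D3(BJ)/def2-SVP in the gas phase. Beside it stands a reaction energy of -53.7 kcal/mol in electronic energy between the separate, relaxed molecules of the two sides at B3LYP/6-31G(d)//B3LYP-D3(BJ)/def2-SVP in the gas phase. Next comes a reaction energy of -56.1 kcal/mol in electronic energy between the separate, relaxed molecules of the two sides at ωB97X-D/def2-SVP//B3LYP-D3(BJ)/def2-SVP in the gas phase. The order closes with a reaction energy of -69.9 kcal/mol in electronic energy between the separate, relaxed molecules of the two sides at ωB97M-V/def2-TZVP//B3LYP-D3(BJ)/def2-SVP in the gas phase.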